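`C1CO[B:9]([CH2:4][CH:5]=[CH2:8])O1.c1coc([CH:7]=[O:3])n1`

Start with what hangs on the reacting atoms. Boron B9 sits in a five-membered ring with two oxygens and carries the allyl chain through its methylene carbon C4. Next along that chain come C5 and the terminal alkene carbon C8. On the other partner, the aldehyde carbon C7 carries O3 and an oxazole ring. The step as drawn is `C1CO[B:9]([CH2:4][CH:5]=[CH2:8])O1.c1coc([CH:7]=[O:3])n1>>c1coc([C@H:7]([CH2:8][CH:5]=[CH2:4])[O:3][B:9]2OCCO2)n1`. As drawn, from left to right, this step is an allylboration of an aldehyde.

Read across the arrow and the bookkeeping is plain. C8-C7 forms, B9-O3 forms and C4-B9 breaks, so two bonds form and one breaks. C5-C4 rises to a double bond, C8-C5 drops to a single bond and O3-C7 drops to a single bond. The atoms C4, C5, C8, C7, O3 and B9 make up the ring of reacting atoms, six in all, and at the transition state that ring is a chair.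

The forecaster reasoned that the oxazole ring should make C7 easier to attack and keep the barrier down. The forecaster thought that the two ring oxygens would temper the pull of B9 on O3. The forecaster argued that the contact between B9 and O3 would be present from the complex, so C8-C7 should change ahead of C4-B9. The forecaster pictured a central transition state, with C8-C7 long but committed and C4-B9 slightly stretched. The forecaster expected one stage through a single saddle, with every change continuous.

Now for the calculation. What follows is electronic energy at B3LYP-D3(BJ)/def2-SVP in the gas phase wherever nothing else is named, with each barrier counted from the complex of the two partners. The bond orders are of Wiberg's kind, in the IAO basis and the charges are IAO charges. The three atom pairs to watch are C8 and C7, B9 and O3, C4 and B9. 26% into the stretch of the path in which the bonds change, the electronic energy at B3LYP-D3(BJ)/def2-SVP in the gas phase stands at 6.0 kcal/mol above the complex of the two partners; C8-C7 is 2.80 Å long (bond order 0.07), B9-O3 is 1.79 Å long (0.42), C4-B9 is 1.62 Å long (0.86).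

Where does the transition state lie? The transition state lies at 55% of the stretch of the path in which the bonds change. The blind forecast that the transition state would be central holds: judged by how far the bond changes have come at the transition state, 41% on average (under 40% early, over 60% late), the transition state is central; the per cent of the stretch says where it lies on the way, which is another measure. At that saddle point, read C8-C7 again beside B9-O3 and C4-B9. 55% into the stretch of the path in which the bonds change, the electronic energy at B3LYP-D3(BJ)/def2-SVP in the gas phase stands at 8.2 kcal/mol above the complex of the two partners; C8-C7 is 2.27 Å long (bond order 0.31), B9-O3 is 1.54 Å long (0.70), C4-B9 is 1.73 Å long (0.67).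

Now the height of the pass. For this saddle point the calculation gives a barrier in electronic energy above the complex of the two partners at ωB97M-V/def2-TZVP//B3LYP-D3(BJ)/def2-SVP in the gas phase that comes to 11.5 kcal/mol, next to a barrier in electronic energy above the complex of the two partners at B3LYP-D3(BJ)/def2-SVP in the gas phase that comes to 8.2 kcal/mol. The blind forecast of 20.0 kcal/mol for the barrier in electronic energy above the complex of the two partners at B3LYP-D3(BJ)/def2-SVP in the gas phase came out 11.8 kcal/mol too high.

Do the bonds change together or one after the other? Along the path C4-B9 lags behind B9-O3. Turning to C8-C7 and C4-B9, the blind forecast that C8-C7 would change before C4-B9 along the path stays open: the calculation does not settle it. The forecast that the path would run in one stage holds: along the path the bonds change in one stage.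

The point at 55% of the stretch of the path in which the bonds change is not the path's end: its energy stands 40.8 kcal/mol above the minimum at the product end of the path. The step as a whole comes out with a reaction energy in electronic energy between the minima at the two ends of the path at B3LYP-D3(BJ)/def2-SVP in the gas phase that comes to -32.6 kcal/mol.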